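Read the two molecules as drawn before trusting any number. In `C[C:8](CO)=[CH2:7]` the double bond C7-C8 has a bare methylene end at C7, while C8 carries a methyl group and a hydroxymethyl group. In `C[C:4](=[O:1])[O:5][OH:9]` the carbonyl carbon C4 bears a methyl group, the carbonyl oxygen O1 and the peroxy oxygen O5; O5 is joined to O9, and O9 holds H9.

What has to change to reach `C[C@@:8]1(CO)[CH2:7][O:9]1` and `C[C:4]([OH:1])=[O:5]`? O9 ends in a three-membered ring with both alkene carbons: C7-O9 forms and C8-O9 forms. O9-O5 breaks, O9-H9 breaks, and H9-O1 forms, which leaves H9 on the former carbonyl oxygen of the acid. All of this belongs to the same step.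

How high is the saddle point of that step, and how does the answer depend on the level chosen? A convention is needed before any energy: what follows is electronic energy at B3LYP-D3(BJ)/def2-SVP in the gas phase wherever nothing else is named, with each barrier counted from the separated molecules. The saddle point and the minima on both sides were optimised at B3LYP-D3(BJ)/def2-SVP; each of the other levels is a single point on those geometries.

What does each change of level do to the barrier? To begin with the levels whose names stand closest to the geometry's own, going from B3LYP-D3(BJ)/def2-SVP to B3LYP/6-31G(d)//B3LYP-D3(BJ)/def2-SVP, in electronic energy in the gas phase, raises the barrier, counted from the separated molecules, by 3.5 kcal/mol. With the basis set exchanged, going from B3LYP-D3(BJ)/def2-SVP to B3LYP-D3(BJ)/def2-TZVP//B3LYP-D3(BJ)/def2-SVP, in electronic energy in the gas phase, raises the barrier, counted from the separated molecules, by 2.8 kcal/mol. Next, going from B3LYP-D3(BJ)/def2-SVP to PBE0-D3(BJ)/def2-TZVP//B3LYP-D3(BJ)/def2-SVP, in electronic energy in the gas phase, raises the barrier, counted from the separated molecules, by 6.4 kcal/mol. For the fourth of them, going from B3LYP-D3(BJ)/def2-SVP to M06-2X/6-311+G(d,p)//B3LYP-D3(BJ)/def2-SVP, in electronic energy in the gas phase, raises the barrier, counted from the separated molecules, by 14.0 kcal/mol. For the fifth, going from B3LYP-D3(BJ)/def2-SVP to ωB97X-D/def2-SVP//B3LYP-D3(BJ)/def2-SVP, in electronic energy in the gas phase, raises the barrier, counted from the separated molecules, by 10.5 kcal/mol.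

And the barriers themselves? The geometry's own level yields a 7.0 kcal/mol barrier in electronic energy above the separated molecules at B3LYP-D3(BJ)/def2-SVP in the gas phase. The single points come in the same order, beginning with a 10.4 kcal/mol barrier in electronic energy above the separated molecules at B3LYP/6-31G(d)//B3LYP-D3(BJ)/def2-SVP in the gas phase. Then there is a 9.7 kcal/mol barrier in electronic energy above the separated molecules at B3LYP-D3(BJ)/def2-TZVP//B3LYP-D3(BJ)/def2-SVP in the gas phase. The calculation finds a 13.3 kcal/mol barrier in electronic energy above the separated molecules at PBE0-D3(BJ)/def2-TZVP//B3LYP-D3(BJ)/def2-SVP in the gas phase. The next entry is a 21.0 kcal/mol barrier in electronic energy above the separated molecules at M06-2X/6-311+G(d,p)//B3LYP-D3(BJ)/def2-SVP in the gas phase. The list closes with a 17.4 kcal/mol barrier in electronic energy above the separated molecules at ωB97X-D/def2-SVP//B3LYP-D3(BJ)/def2-SVP in the gas phase.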